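The discussion opens at the reactant end of the path, where every bond is still a bond drawn in the two partners, `N#C[C:3]#[N+:5][O-:7]` and `CN(c1ccccc1)[C:8]#[N:1]`. On one side, C3 carries a cyano group and is triple-bonded to N5; N5 bears the formal positive charge, and O7, bound to N5, bears the formal negative one. On the other side, C8 is triple-bonded to N1 and carries a nitrogen that holds a methyl group and a phenyl ring. Between the two molecules no bond is drawn. The reaction as drawn is `N#C[C:3]#[N+:5][O-:7].CN(c1ccccc1)[C:8]#[N:1]>>CN(c1ccccc1)[c:8]1[o:7][n:5][c:3](C#N)[n:1]1`. The step drawn here, read from left to right, is a 1,3-dipolar cycloaddition of a nitrile oxide to a cyano group.

Read from the labels, two bonds form, C3-N1 and O7-C8. Each joins an atom of one partner to an atom of the other. The drawn product holds a ring of five atoms. C3, N5 and O7 come from one partner, C8 and N1 from the other. In that ring C3 keeps the cyano group, C8 keeps the nitrogen with its methyl and phenyl groups, N5 stands between C3 and O7, and N1 stands between C3 and C8. The drawing leaves several matters open: where on the path the transition state stands, how high it stands, and in what order the two new bonds change.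

Throughout, energies are given in electronic energy at B3LYP-D3(BJ)/def2-SVP in the gas phase and a barrier is counted from the complex of the two partners, unless something else is named. For the bonds, the charges are IAO charges and the bond orders are of Wiberg's kind, in the IAO basis.

Where along the path does the transition state lie? The transition state comes at 21% of the stretch of the path in which the bonds change. For the forming bonds, the two forming bonds have made 20% of their change in bond order at the transition state, on average: by that measure (under 40% early, over 60% late) it is early; where it lies on the way, in per cent of the stretch, is another measure. At that transition state the atoms to look at are C3 and N1 on one side and O7 and C8 on the other: the point at 21% of the stretch of the path in which the bonds change has an electronic energy at B3LYP-D3(BJ)/def2-SVP in the gas phase of 17.4 kcal/mol above the complex of the two partners, with 1.96 Å for C3-N1 (bond order 0.34), 2.52 Å for O7-C8 (0.13). The calculation gives this saddle point a barrier of 17.4 kcal/mol above the complex of the two partners, in electronic energy at B3LYP-D3(BJ)/def2-SVP in the gas phase. Beside that value stands a barrier of 19.0 kcal/mol above the complex of the two partners, in electronic energy at ωB97M-V/def2-TZVP//B3LYP-D3(BJ)/def2-SVP in the gas phase.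

Do C3-N1 and O7-C8 change together, or one after the other? Along the path C3-N1 changes before O7-C8. C3-N1 is half changed at 34% of the stretch of the path in which the bonds change, and O7-C8 is half changed at 69% of that stretch. Along the path the bonds change in one stage.

The view then moves on along the path to C3 and N1, and to O7 and C8: the point at 74% of the stretch of the path in which the bonds change has an electronic energy at B3LYP-D3(BJ)/def2-SVP in the gas phase of 16.8 kcal/mol below the complex of the two partners, with 1.40 Å for C3-N1 (bond order 1.10), 1.87 Å for O7-C8 (0.63). The path goes on beyond the point at 74% of that stretch: the energy there is still 33.6 kcal/mol above the minimum at the product end of the path. The calculation finds a reaction energy of -50.4 kcal/mol between the minima at the two ends of the path, in electronic energy at B3LYP-D3(BJ)/def2-SVP in the gas phase.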